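`C/[CH:9]=[N+:8](/C)[O-:5].C[C:1]#[CH:7]>>C[C@H:9]1[N:8](C)[O:5][C:1](C)=[CH:7]1`

`C/[N+:8]([O-:5])=[CH:9]/c1ccc(F)cc1.C[C:1]#[CH:7]>>C[N:8]1[O:5][C:1](C)=[CH:7][C@H:9]1c1ccc(F)cc1`

Taken from left to right as drawn, each of the two reactions is a 1,3-dipolar cycloaddition of a nitrone to an alkyne.

One group is swapped between the two drawings: the methyl member has a methyl group on C9 of the nitrone, and the 4-fluorophenyl member has a 4-fluorophenyl group on that same carbon. On the left-hand side of each reaction stand two separate molecules. One is the nitrone, with C9 double-bonded to N8, and with a methyl group and O5 on N8; N8 carries the plus charge and O5 the minus charge. The other is the alkyne, the same in both reactions, with a triple bond between C7 and C1, a methyl group on C1 and a hydrogen on C7. On the right-hand side stands one molecule, a five-membered ring of C9, N8, O5, C1 and C7. Two bonds are new there: C9-C7 and O5-C1. C9-N8 drops to a single bond, C7-C1 drops to a double bond, and the two formal charges are gone. The swapped group sits directly on C9, an atom whose bonds change: on the left-hand side on the carbon double-bonded to N8, on the right-hand side on the ring carbon between N8 and C7. The fluorine of the 4-fluorophenyl group stands on its six-membered ring, opposite the bond to C9.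

Reaction energies are ranked with their signs, the more negative being the lower, and not ranked at 1.0 kcal/mol or less apart; either member's reaction energy is a difference between the separate, relaxed molecules of the two sides: right-hand side less left-hand side; the same structures, optimised at B3LYP-D3(BJ)/def2-SVP, are used for both kinds of energy, and the harmonic frequencies come from that level; what is compared throughout is the reaction energy at B3LYP-D3(BJ)/def2-SVP in the gas phase; in the free energies the temperature is 298.15 K and each molecule is an ideal gas at 1 atm; both reactions join two molecules into one; the entropy lost with the free motion of two molecules enters only the free energy, with a plus sign. In electronic energy the reaction energy of the methyl member is -48.8 kcal/mol and that of the 4-fluorophenyl member -44.2 kcal/mol: the methyl member is lower in reaction energy by 4.6 kcal/mol. The methyl member's reaction energy in free energy amounts to -32.2 kcal/mol, the 4-fluorophenyl member's to -29.1 kcal/mol: the methyl member is lower in reaction energy by 3.1 kcal/mol. On paper, the 4-fluorophenyl member's reaction forwards and the methyl member's backwards add up to an exchange, whose energy is the 4-fluorophenyl member's reaction energy less the methyl member's. The methyl member's reaction energy shifts by +16.6 kcal/mol between electronic energy and free energy; the 4-fluorophenyl member's shifts by +15.1 kcal/mol; with its sign, the difference is +4.6 kcal/mol before and +3.1 kcal/mol after the change, 1.5 kcal/mol apart. In this class, where 480 pairs of 459 reactions are counted, this change of the kind of energy shifts a reaction energy by 16.8 kcal/mol and the difference within a pair by 0.5 kcal/mol, median sizes; in eight pairs out of ten the difference changes by at most 1.1 kcal/mol; a lower member can be named in electronic energy in 313 pairs: in free energy the same member is lower in 283, the other in none, and the call is too close in 30; the pairs counted for the class include this pair. Looking ahead to the next pair of this class, the difference in free energy can be put equal to the one in electronic energy, a rule that is off by 1.1 kcal/mol or less eight times out of ten; the lower member stays the lower in 283 of 313 pairs that can be ranked; single reaction energies are shifted at least twice as much, 16.8 kcal/mol against 0.5 kcal/mol in the median; agreement between the two settings is counted; the accuracy of the harmonic treatment is a separate matter. For this pair the rule is off by 1.5 kcal/mol, a miss outside the 1.1 kcal/mol that covers eight pairs in ten; in electronic energy as in free energy, the lower reaction energy belongs to the methyl member.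

How often such an estimate holds was counted on some computed cases of the class; for further cases it may hold less often.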